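The question is how high the barrier of the step `CO[C:1](=O)[C@@:5]1(C)[CH:9]=[CH:7][C:3](OC(C)=O)=[CH:2]1>>CO[C:1](=O)[C@@H:9]1[C:5](C)=[CH:2][C:3](OC(C)=O)=[CH:7]1` is and what its transition state looks like. The forecaster pictured a bridged transition state in which C1 would be partially bonded to both C5 and C9.

As drawn, from left to right, this step is a [1,5]-sigmatropic shift of an acyl group around a cyclopentadiene ring.

The ring has five carbon atoms. C5 bears the ester group through C1 and also a methyl group, and C3 bears the acetoxy group. C1-C5 breaks and C1-C9 forms. C5-C2 and C7-C3 rise to double bonds, while C9-C7 and C3-C2 drop to single bonds. In the product C9 bears the ester group and a hydrogen, and the methyl group stays on C5.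

The forecaster reasoned that the empty pi orbital of the carbonyl could accept electron density from the diene while the sigma bond to the ring was breaking. The forecaster expected this to stabilise the transition state beyond what a plain alkyl migrant would allow. It reasoned that the methyl group on C5 should lower the barrier somewhat. It reasoned that the acetoxy group on C3 should feed electron density into the diene and lower the barrier as well. The forecaster assumed that the step would release energy because the product would carry the methyl group on a ring double bond. The forecaster reasoned that C1 should stay roughly equidistant from C5 and C9, with both partial bonds stretched beyond a normal single bond. Given that release of energy, C1-C5 was expected to be slightly shorter than C1-C9. The forecaster judged that both partial bonds should be comparably developed and that the transition state should be central.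

The path has a single stage, and its saddle point has a single imaginary frequency of 629i cm-1. C1-C9 makes up 52% of the stretching of the two forming and breaking bonds in the imaginary mode, and C1-C5 makes up 48% of the stretching of the two forming and breaking bonds in the imaginary mode.

On the side of C5, the reactant has C1-C5 at 1.54 Å at the reactant end of the path. The optimised saddle point has C1-C5 at 1.88 Å at the transition state. The forecast of 2.08 Å for C1-C5 came out 0.20 Å too long.

On the side of C9, the product has C1-C9 at 1.52 Å at the product end of the path. The saddle point has C1-C9 at 1.86 Å at the transition state. The forecast of 2.18 Å for C1-C9 came out 0.32 Å too long.

Bond orders are Wiberg bond orders in the IAO basis and charges are IAO charges, at B3LYP-D3(BJ)/def2-SVP. At the saddle point the bonds at C1 show a bond order of 0.45 for C1-C9 at the transition state and a bond order of 0.44 for C1-C5. In the ring, the saddle point carries a bond order of 1.31 for C5-C2 and a bond order of 1.37 for C7-C3. Next to them stand a bond order of 1.35 for C9-C7 and a bond order of 1.40 for C3-C2. C1-C9 has covered 47% of the way to its product bond order, and C1-C5 has covered 53% of the way to its product bond order. Turning to the look of the transition state: the blind forecast that the transition state would be central holds: the transition state is central.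

Energies come next. Energies are given in electronic energy with zero-point energy at M06-2X/def2-TZVP//B3LYP-D3(BJ)/def2-SVP in the gas phase, unless something else is named, and a barrier is counted from the reactant at its lowest located minimum. The step has a reaction energy in electronic energy with zero-point energy between the separate, relaxed molecules of the two sides at M06-2X/def2-TZVP//B3LYP-D3(BJ)/def2-SVP in the gas phase that comes to -3.7 kcal/mol. For the climb, on the geometries optimised at B3LYP-D3(BJ)/def2-SVP, the saddle point's and those of the minima on both sides, the barrier in electronic energy with zero-point energy above the reactant at its lowest located minimum in the gas phase comes to 26.9 kcal/mol at B3LYP-D3(BJ)/def2-SVP, 27.8 kcal/mol at B3LYP-D3(BJ)/def2-TZVP, 29.4 kcal/mol at ωB97M-V/def2-TZVP, 29.2 kcal/mol at ωB97X-D/6-311+G(d,p) and 27.7 kcal/mol at M06-2X/def2-TZVP. The blind forecast of 24.0 kcal/mol for the barrier in electronic energy with zero-point energy above the reactant at its lowest located minimum at M06-2X/def2-TZVP//B3LYP-D3(BJ)/def2-SVP in the gas phase came out 3.7 kcal/mol too low.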